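Start at the reactant end of the path, with the two partners as drawn and the whole step written out: `c1ccc([C:5](c2ccccc2)=[O+:1][O-:3])cc1.[NH3:8]>>c1ccc([C:5](c2ccccc2)([O:1][OH:3])[NH2:8])cc1`. Take the left-hand partner, `c1ccc([C:5](c2ccccc2)=[O+:1][O-:3])cc1`. C5 carries two phenyl rings and a double bond to O1. O1 has a formal positive charge and is bonded to O3, which has a formal negative charge. The other partner, `[NH3:8]`, is ammonia: N8 with three hydrogens, one of them named H8. Now read across to the right-hand side, `c1ccc([C:5](c2ccccc2)([O:1][OH:3])[NH2:8])cc1`. There C5 carries the two phenyl rings, N8 and O1, while O1 is still bonded to O3 and the former H8 is bonded to O3.

As drawn, from left to right, this step is an addition of an N-H bond across a carbonyl oxide.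

Now count what the drawing demands of you. Two bonds form, C5-N8 and O3-H8. One bond breaks, N8-H8. And C5-O1 drops to a single bond. Three things stay open: where the transition state lies, how high it stands, and how the bond changes are timed against each other.

Keep one convention in mind: barriers are counted from the complex of the two partners; unless something else is named they are given in electronic energy, in the gas phase, at B3LYP-D3(BJ)/def2-SVP. Keep a second one as well: by bond order is meant the Wiberg bond order in the IAO basis, by charge the IAO charge.

Where does the transition state lie? The transition state is reached at 42% of the stretch of the path in which the bonds change. Look there at the atoms C5, N8, O3 and H8: on the computed path, 42% of the way along the stretch of the path in which the bonds change the electronic energy at B3LYP-D3(BJ)/def2-SVP in the gas phase lies 7.3 kcal/mol above the complex of the two partners; C5-N8 measures 2.00 Å (bond order 0.42), O3-H8 measures 1.67 Å (0.16), N8-H8 measures 1.07 Å (0.75).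

How high is that barrier? The computed climb comes to a 7.3 kcal/mol barrier in electronic energy above the complex of the two partners at B3LYP-D3(BJ)/def2-SVP in the gas phase. Beside it stands a 6.7 kcal/mol barrier in electronic energy above the complex of the two partners at ωB97M-V/def2-TZVP//B3LYP-D3(BJ)/def2-SVP in the gas phase.

Which of the two new bonds, C5-N8 or O3-H8, has come further at that point? C5-N8 is further along than O3-H8 at the transition state. And how does C5-N8 compare with the breaking bond? C5-N8 is further along than N8-H8 at the transition state. What about the two bonds to H8? At the transition state, N8-H8 and O3-H8 are about equally far along. How far have the bond changes come overall? Judged by how far the bond changes have come at the transition state, 25% on average (under 40% early, over 60% late), the transition state is early; the per cent of the stretch says where it lies on the way, which is another measure.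

Do O3-H8 and N8-H8 change together or one after the other? Along the path O3-H8 and N8-H8 change together. Along the path the bonds change in one stage. Where does each bond reach the middle of its change? C5-N8 reaches half of its change at 50% of the stretch of the path in which the bonds change; O3-H8 reaches half of its change at 65% of that stretch; N8-H8 reaches half of its change at 65% of that stretch.

Now look again at C5-N8, O3-H8 and N8-H8. On the computed path, 99% of the way along the stretch of the path in which the bonds change the electronic energy at B3LYP-D3(BJ)/def2-SVP in the gas phase lies 23.8 kcal/mol below the complex of the two partners; C5-N8 measures 1.49 Å (bond order 0.98), O3-H8 measures 0.99 Å (0.74), N8-H8 measures 1.76 Å (0.13).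

The path goes on beyond the point at 99% of that stretch: the energy there is still 3.0 kcal/mol above the minimum at the product end of the path. The calculation gives a reaction energy of -26.8 kcal/mol in electronic energy between the minima at the two ends of the path at B3LYP-D3(BJ)/def2-SVP in the gas phase.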